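What happens when this ketene, with a pentafluorophenyl ketone right beside it, meets propyne, and how high is the barrier?

Begin with the drawing and with the groups around each reacting atom: `Fc1c(F)c(F)c([C:1]([CH:6]=[C:9]=[O:10])=[O:5])c(F)c1F.C[C:4]#[CH:2]>>C[c:4]1[o:5][c:1](-c2c(F)c(F)c(F)c(F)c2F)[cH:6][c:9](=[O:10])[cH:2]1`. In the ketene, five atoms stand in a row: O5, C1, C6, C9, O10. C1 is a ketone carbon: it carries O5 as its carbonyl oxygen, the pentafluorophenyl ring and C6. C6 bears one hydrogen and lies between the ketone carbon C1 and the ketene carbon C9. C9 has two double bonds, one to C6 and one to O10. In propyne, C4 carries the methyl group and C2 carries the hydrogen, with a triple bond between them.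

Now read the product, `C[c:4]1[cH:2][c:9](=[O:10])[cH:6][c:1](-c2c(F)c(F)c(F)c(F)c2F)[o:5]1`. Walk round its ring: C4, O5, C1, C6, C9, C2, and back to C4. That makes six ring atoms, one of them oxygen. Two bonds must form to close this ring: O5-C4 and C9-C2. The ketone oxygen O5 joins the methyl-bearing carbon C4, and the ketene carbon C9 joins the hydrogen-bearing carbon C2. So the methyl group on C4 and the pentafluorophenyl ring on C1 end up on either side of the ring oxygen O5, and O10 stays on C9 as the carbonyl oxygen of the new ring. The hydrogen on C6 and the one on C2 both stay where they are, and no hydrogen moves between atoms.

Between the complex of ketene and propyne and this product lies one saddle point. How high is it?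

No structure was relaxed in a solvent: each number there rests on single points at the gas-phase geometries and is set against the gas phase; energies are electronic, at B3LYP-D3(BJ)/def2-SVP, the barrier counted from the complex of the two partners; 0.5 kcal/mol or less counts as about the same. The calculation finds a barrier of 19.5 kcal/mol in the gas phase for this addition of propyne to the ketene. O5 with C4 and C9 with C2 are the two pairs of atoms that bond in this step. In acetonitrile the conductor-like model raises the barrier by 0.3 kcal/mol and SMD lowers it by 0.3 kcal/mol: both count as about the same as in the gas phase. In toluene the conductor-like model raises the barrier by 0.1 kcal/mol and SMD lowers it by 0.9 kcal/mol: the first counts as about the same as in the gas phase. The pentafluorophenyl ring stays on C1 throughout the step. Acetonitrile and toluene leave the barrier about where the other does, 0.2 kcal/mol apart, both in the conductor-like model. The charges are IAO charges. The labelled atoms are O5, C1, C6, C9 and O10 of the ketene with C4 and C2 of propyne: O5-C4 and C9-C2 form, O5-C1 and C6-C9 drop to single bonds, C1-C6 rises to a double bond, C4-C2 drops to a double bond, and O10-C9 is drawn double on both sides. At the transition state the labelled atoms bear 0.11 e more charge, signs aside, than at the reactant end of the path. Of every 100 steps computed alike whose labelled atoms bear over 0.10 e more charge, signs aside, at the transition state, acetonitrile in the conductor-like model lowers the barrier in 62, leaves it about the same in 21 and raises it in 17: this step is one of the 21 with about the same barrier; in SMD acetonitrile leaves this step's barrier about the same.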